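How much of its two new bonds has this pair of molecules made at the top of its barrier? The reaction as drawn is `FC(F)[C:4]#[N+:8][S-:1].C/[N:9]=[CH:2]/CC(F)(F)F>>C[N:9]1[C:4](C(F)F)=[N:8][S:1][C@@H:2]1CC(F)(F)F`. As drawn, from left to right, this step is a 1,3-dipolar cycloaddition of a nitrile sulfide to an imine. Partner A is `FC(F)[C:4]#[N+:8][S-:1]`, which bears S1, C4 and N8, and partner B is `C/[N:9]=[CH:2]/CC(F)(F)F`, which bears C2 and N9.

In partner A, C4 carries a difluoromethyl group and is triply bonded to N8, which bears the formal positive charge; S1, attached to N8, bears the formal negative charge. In partner B, N9 carries a methyl group and is doubly bonded to C2, which carries one hydrogen and a methylene group ending in a trifluoromethyl group. Two bonds form, C4-N9 and S1-C2, and none breaks as drawn. N9-C2 drops to a single bond, and C4-N8 is drawn triple on the left and double on the right. The product contains a five-membered ring with one sulfur and two nitrogen atoms. Three questions stay open. Do the two new bonds grow at one pace? Which partner hands charge to the other? What motion carries the system across the saddle point?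

The optimised saddle point has C4-N9 at 2.01 Å and S1-C2 at 3.00 Å at the transition state. Against these stand C4-N9 at 1.39 Å at the product end of the path and S1-C2 at 1.87 Å. Bond orders are Wiberg bond orders in the IAO basis and charges are IAO charges, at B3LYP-D3(BJ)/def2-SVP. In these terms, the bond order of S1-C2 at the transition state, 0.16, is smaller than that of C4-N9, 0.32. C4-N9 has made 28% of its change in bond order at the transition state, and S1-C2 has made 16% of its change in bond order. On average the two forming bonds stand at 22% of their change in bond order, and the calculation assigns a synchronicity of 0.71 at the transition state. What of C4-N8 and N9-C2? The same structure carries a bond order of 2.19 for C4-N8 at the transition state and a bond order of 1.75 for N9-C2. Where between reactant and product does this structure lie? The transition state is early.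

Now the charge. Partner B has given up 0.11 e of charge at the transition state, and partner A has taken up 0.11 e of charge at the transition state. Within partner B, N9 shows -0.28 e on N9 at the reactant end of the path and -0.21 e on N9 at the transition state. The motion across the saddle point belongs to a single imaginary frequency of 288i cm-1. C4-N9 makes up 89% of the stretching of the two forming bonds in the imaginary mode, and S1-C2 makes up 11% of the stretching of the two forming bonds in the imaginary mode.

How high is the climb to this structure? Unless something else is named, an energy here is an electronic energy at ωB97M-V/def2-TZVP on geometries from B3LYP-D3(BJ)/def2-SVP in the gas phase, and a barrier is counted from the separated molecules. The computed climb is a barrier of 0.2 kcal/mol in electronic energy above the separated molecules at ωB97M-V/def2-TZVP//B3LYP-D3(BJ)/def2-SVP in the gas phase. A second reference point gives a barrier of 9.6 kcal/mol in electronic energy above the complex of the two partners at ωB97M-V/def2-TZVP//B3LYP-D3(BJ)/def2-SVP in the gas phase. Where does the step end? The calculation arrives at a reaction energy of -55.2 kcal/mol in electronic energy between the separate, relaxed molecules of the two sides at ωB97M-V/def2-TZVP//B3LYP-D3(BJ)/def2-SVP in the gas phase.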